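A: Take the step as drawn: `c1c(ccc(c1)O)/C=C/c1c([C@H](CCc2c([c:5]c(OC[CH:3]=[CH2:7])cc2)OC)c2ccc(O)cc2)c(O)cc(c1)O>>c1cc(ccc1/C=C/c1cc(cc(c1[C@H](CCc1ccc2OC[C@H:3]([c:5]2c1OC)[CH2:7])c1ccc(cc1)O)O)O)O`. C5 is an arene carbon carrying the radical, and its two ring neighbours bear the methoxy group and the allyl ether oxygen. C3 is the inner alkene carbon, joined to the methylene next to that oxygen, and C7 is the terminal methylene.

B: What changes between the two sides?

A: C3-C5 forms and C7-C3 becomes a single bond. The drawing shows a five-membered ring closure by an aryl radical onto an allyl group.

B: What would one expect from the structures alone?

A: The forecaster reasoned that an aryl radical is very reactive because its unpaired electron sits in an in-plane orbital with strong s character. It reasoned that swapping an alkene pi bond for a carbon-carbon sigma bond should release much energy. The transition state should therefore be early, with C3 and C5 far apart and the alkene only slightly stretched.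

B: Would anything hold the barrier up?

A: The forecaster argued that the allyl group must rotate so that its pi orbital meets the radical lobe. That twist should cost some energy, so the barrier should not vanish. The forecaster thought the constraint of the small ring might shorten the forming bond slightly.

B: So what does the transition state look like?

A: The computed structure has C3-C5 at 2.26 Å at the saddle point and C7-C3 measuring 1.35 Å in the transition structure. The forecast of 2.32 Å for C3-C5 was 0.06 Å too long.

B: And the pictures on either side?

A: For comparison, the calculation sets C7-C3 measuring 1.32 Å at the reactant end of the path beside C7-C3 measuring 1.49 Å at the path's end, along with C3-C5 of length 1.52 Å at the path's product end.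

B: How large is the barrier?

A: Numbers mean gas-phase electronic energy, measured from the path's first minimum. The source of structures and energies is OrbMol v2 (a neural network potential). The step needs a barrier of 4.4 kcal/mol. The blind forecast of 5.0 kcal/mol for the barrier was 0.6 kcal/mol too high. The barrier is that of one starting conformer.

B: And where does the step finish?

A: The ring closure comes with a -30.5 kcal/mol reaction energy from the first minimum to the last. The potential was trained to match ωB97M-V in def2-TZVPD.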